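Start with what the drawing puts on the reacting atoms in `Cl[B:4](Cl)[CH2:7]/[CH:1]=[CH:8]/c1ccco1>>Cl[B:4](Cl)[C@@H:8](c1ccco1)[CH:1]=[CH2:7]`. Boron B4 carries two chlorine atoms and one carbon, the methylene C7, and it has three bonds in all. C7 is joined to C1, which bears one hydrogen and a double bond to C8, drawn (E). C8 bears one hydrogen and a furan ring, attached through the ring carbon next to the ring oxygen. The boron stands at one end of a three-carbon chain, and the furan ring stands at the other. No atom carries a formal charge, and a single molecule stands on each side of the arrow, with no second reagent. In the same step, B4-C8 forms and B4-C7 breaks, while C7-C1 rises to a double bond and C1-C8 drops to a single bond. New in the product is C8 as a stereocentre, holding boron, the furan ring, one hydrogen and C1, and C7 as a methylene end with its double bond to C1 and no boron on it.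

The numbers of 32 reactions of our own computing, each, as drawn, a 1,3-borotropic shift of an allylboron compound, stand together on a card (a summary in numbers, counted over reactions of one class) of this reaction's class; all of them start from an allyldichloroborane with an (E) group on the far end carbon of the allyl part. Energies are electronic energies at ωB97M-V/def2-TZVP//B3LYP-D3(BJ)/def2-SVP in the gas phase; a barrier counts from the minimum at the reactant end of the path. From 21.0 kcal/mol to 25.6 kcal/mol run the middle eight tenths of the card's barriers; the median of all is 22.5 kcal/mol. With each member left out in turn, the median of the others misses its barrier by 1.3 kcal/mol on the mean and comes within two kcal/mol for 84% of them. The card's estimate for this reaction, made without it, comes to 22.5 kcal/mol. This reaction's own calculation finds a barrier of 23.8 kcal/mol. Held against the range that eight in ten of the card's barriers fill, this barrier lies inside it. The estimate stands 1.3 kcal/mol too low, which is about as large as the 1.3 kcal/mol that the card errs by on the mean. At the saddle point, eight of ten of the card's reactions show B4-C8 at 1.73 Å to 1.77 Å; estimate 1.76 Å, calculation 1.75 Å; eight of ten of the card's reactions show B4-C7 at 1.85 Å to 1.92 Å; estimate 1.89 Å, calculation 1.92 Å.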